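Start the way you would with any new pair of reagents: see what sits where. In the nitrile imine, `C[N-:8][N+:4]#[C:1]C(F)(F)F`, a methyl group sits on N8, which carries the formal negative charge. Next to it, N4 carries the formal positive charge and is triple-bonded to C1, and C1 bears a trifluoromethyl group. In the alkene, `COC(=O)[C:9](OC(C)=O)=[CH2:6]`, C9 carries two groups, an acetoxy group and a methyl ester, while C6 is a plain methylene end. The whole step as drawn is `C[N-:8][N+:4]#[C:1]C(F)(F)F.COC(=O)[C:9](OC(C)=O)=[CH2:6]>>COC(=O)[C@:9]1(OC(C)=O)[C:1](C(F)(F)F)=[N:4][N:8](C)[CH2:6]1`.

The step drawn here, read from left to right, is a 1,3-dipolar cycloaddition of a nitrile imine to an alkene.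

Hold the product against the two reagents. C1 is now bonded to C9 and N8 to C6, so two bonds form and a ring of five atoms closes, made up of C1, N4, N8, C6 and C9. C9-C6 drops to a single bond, and C1-N4 is drawn double in the ring. The carbon that bears the trifluoromethyl group stands right beside C9, and C9 has no hydrogen on it. Two things stay open for anyone planning this reaction: the height of the barrier and the place of the transition state on the path.

For all the energies that come next, the level is B3LYP-D3(BJ)/def2-SVP in the gas phase, the energies are given in electronic energy and a barrier is counted from the complex of the two partners, unless something else is named. Bond orders are Wiberg bond orders in the IAO basis and charges are IAO charges.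

Look at the two pairs that carry the new bonds, C1 with C9 and N8 with C6. At 25% of the stretch of the path in which the bonds change, the electronic energy at B3LYP-D3(BJ)/def2-SVP in the gas phase is 7.2 kcal/mol above the complex of the two partners, with C1-C9 at 2.51 Å (bond order 0.11), N8-C6 at 2.44 Å (0.14).

Where does the transition state lie? 38% of the stretch of the path in which the bonds change lies before the transition state. And how far have the bond changes come there? Judged by how far the bond changes have come at the transition state, 25% on average (under 40% early, over 60% late), the transition state is early; the per cent of the stretch says where it lies on the way, which is another measure. How high is the barrier? The calculation gives a barrier of 8.5 kcal/mol at B3LYP-D3(BJ)/def2-SVP in the gas phase, in electronic energy, above the complex of the two partners. Beside it stands a barrier of 10.6 kcal/mol at ωB97M-V/def2-TZVP//B3LYP-D3(BJ)/def2-SVP in the gas phase, in electronic energy, above the complex of the two partners.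

The transition state has the s-cis shape: the non-reacting carbonyl group on C9 has its oxygen on the same side of its bond to C9 as the double bond C9-C6. The path has a single stage.

Now take C1 and C9 once more, and N8 and C6. At 75% of the stretch of the path in which the bonds change, the electronic energy at B3LYP-D3(BJ)/def2-SVP in the gas phase is 12.9 kcal/mol below the complex of the two partners, with C1-C9 at 1.96 Å (bond order 0.69), N8-C6 at 1.80 Å (0.78). At 75% of that stretch the path is not yet at its end: the energy there lies 44.9 kcal/mol above the minimum at the product end of the path. The step as a whole has a reaction energy of -57.8 kcal/mol at B3LYP-D3(BJ)/def2-SVP in the gas phase, in electronic energy, between the minima at the two ends of the path.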